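Can you take me through this step, bond by bond, from one end of the path to the other?

Gladly. We start at the reactant end of the path, with the whole step written out: `C[C@]1([N+](=O)[O-])C[C@@:4]2(C)[N:7]=[CH:9][C@@H:6]1[N:5]=[N:8]2>>C[C@]1([N+](=O)[O-])C[C:4](C)=[N:7][CH:9]=[CH:6]1.[N:5]#[N:8]`. The step drawn here, read from left to right, is a retro-Diels-Alder loss of dinitrogen from the bicyclic adduct of an azine and an alkene.

Take the left-hand structure slowly. Everything in the next lines can be read off it. The reactant alone is `C[C@]1([N+](=O)[O-])C[C@@:4]2(C)[N:7]=[CH:9][C@@H:6]1[N:5]=[N:8]2`. C4 and C6 are its two bridgeheads. C4 carries a methyl group, and C6 carries a hydrogen. Three bridges join them, each two atoms long. One runs from C4 through N7 and C9 to C6, with a double bond between N7 and C9. A second runs from C4 through N8 and N5 to C6, with a double bond between N8 and N5. The third runs from C4 through a methylene carbon to the ring carbon that bears a methyl group and the nitro group, and that carbon is joined to C6.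

Now turn to the right-hand side. It holds two molecules, `C[C:4]1=[N:7][CH:9]=[CH:6][C@@](C)([N+](=O)[O-])C1` and `[N:5]#[N:8]`. The second is dinitrogen, made of N5 and N8. The first has a ring of six atoms. Walking round it, one meets C4, N7, C9, C6, the carbon with the nitro group, and the methylene carbon.

Comparing the two sides gives the list of changes. Two bonds must break: C4-N8 and N5-C6. No bond forms between atoms that were apart. The rest is a matter of bond order. C4-N7 rises to a double bond, C6-C9 rises to a double bond, and C9-N7 drops to a single bond. N8-N5 goes from the double bond of the left-hand side to the triple bond of the right-hand side. The nitro group and both methyl groups are drawn the same on both sides.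

Some questions stay open. Where along the stretch of the path in which the bonds change does the transition state lie? How high is the barrier? Do C4-N8 and N5-C6 change at once, or one after the other? What is the energy of the whole step?

To follow the path we need two conventions. Unless something else is named, an energy here is an electronic energy at B3LYP-D3(BJ)/def2-SVP in the gas phase, and a barrier is counted from the minimum at the reactant end of the path. Also, by bond order is meant the Wiberg bond order in the IAO basis.

Look at the two breaking bonds near the start of the stretch, with their lengths and bond orders. 2% into the stretch of the path in which the bonds change, the electronic energy at B3LYP-D3(BJ)/def2-SVP in the gas phase stands at 1.9 kcal/mol above the minimum at the reactant end of the path; C4-N8 is 1.57 Å long (bond order 0.86), N5-C6 is 1.59 Å long (0.86).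

Now to the top of the climb, and to the question of where it lies. The transition state comes at 25% of the stretch of the path in which the bonds change, and judged by how far the bond changes have come, the transition state is early.

How high is that top? The climb comes out as a 7.0 kcal/mol barrier in electronic energy above the minimum at the reactant end of the path at B3LYP-D3(BJ)/def2-SVP in the gas phase. Beside it stands a 10.7 kcal/mol barrier in electronic energy above the minimum at the reactant end of the path at ωB97M-V/def2-TZVP//B3LYP-D3(BJ)/def2-SVP in the gas phase.

Now the pair of breaking bonds, and the question of their order. Here along the path the bonds change in one stage, and along the path N5-C6 and C4-N8 change together. Each bond also has its own mark on the path. C4-N8 reaches half of its change at 33% of the stretch of the path in which the bonds change, and N5-C6 reaches half of its change at 32% of that stretch.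

Look at the same two bonds once more, further along the stretch, with their lengths and bond orders beside the energy. 49% into the stretch of the path in which the bonds change, the electronic energy at B3LYP-D3(BJ)/def2-SVP in the gas phase stands at 1.0 kcal/mol below the minimum at the reactant end of the path; C4-N8 is 2.06 Å long (bond order 0.25), N5-C6 is 2.09 Å long (0.26). The point at 49% of that stretch is not the path's end: its energy stands 35.7 kcal/mol above the minimum at the product end of the path. For the whole step the calculation gives a reaction energy in electronic energy between the minima at the two ends of the path at B3LYP-D3(BJ)/def2-SVP in the gas phase that comes to -36.7 kcal/mol.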